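Which bonds change in the rearrangement `CO/[CH:1]=[CH:9]\[CH2:6][O:7][CH:3]=[CH2:5]>>CO[C@H:1]([CH2:5][CH:3]=[O:7])[CH:9]=[CH2:6]`, what structure results, and how high is the barrier of this step?

The bond to be made is C5-C1, and the bond to be broken is O7-C6. The atoms that carry these bonds can be traced along the reactant `[CH2:5]=[CH:3][O:7][CH2:6]/[CH:9]=[CH:1]\OC`. C1 carries the methoxy group and is joined by a double bond to C9. C9 is bonded to the methylene carbon C6, C6 to the ether oxygen O7, and O7 to C3. C3 is joined by a double bond to the terminal methylene carbon C5. As drawn, the methoxy group and C6 stand cis across the double bond between C1 and C9. The reactant is an allyl vinyl ether, and the step is a Claisen rearrangement. C1 and C5 are the two ends of the path C1, C9, C6, O7, C3, C5, so the new bond joins the ends of that path while O7-C6 in its middle is lost.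

Four further bonds change their order in the same step. C3-O7 rises to a double bond, and C6-C9 rises to a double bond. C5-C3 drops to a single bond, and C9-C1 drops to a single bond. The methoxy group takes no part in these changes.

The product `[CH2:6]=[CH:9][C@@H:1]([CH2:5][CH:3]=[O:7])OC` carries the result. O7 is the oxygen of an aldehyde at C3, C5 is a methylene carbon between C3 and C1, and C6 is the terminal methylene carbon of a vinyl group on C1. C1 bears four different substituents: hydrogen, the methoxy group, the vinyl group and C5. Reactant and product are both open chains as drawn. At the saddle point, the reacting atoms form a ring of six atoms with a boat shape.

Energies are electronic, at B3LYP-D3(BJ)/def2-SVP; the barrier is counted from the minimum at the reactant end of the path; each number in a solvent rests on single points at the gas-phase geometries and is set against the gas phase; 0.5 kcal/mol or less counts as about the same. The calculation gives this step a barrier of 31.2 kcal/mol in the gas phase. Acetonitrile lowers the barrier by 2.7 kcal/mol in the conductor-like model and lowers it by 2.5 kcal/mol in SMD. Toluene lowers the barrier by 1.3 kcal/mol in the conductor-like model and lowers it by 1.4 kcal/mol in SMD. Of the two solvents in the conductor-like model, acetonitrile gives the lower barrier, by 1.4 kcal/mol. Charges are IAO charges.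

The labelled atoms are C1, C9, C6, O7, C3 and C5: at them C5-C1 forms, O7-C6 breaks, C3-O7 and C6-C9 rise to double bonds, and C5-C3 and C9-C1 drop to single bonds. Signs aside, the labelled atoms bear 0.33 e more charge at the transition state than at the reactant end of the path. In every 100 steps computed alike whose labelled atoms bear over 0.10 e more charge, signs aside, at the transition state, acetonitrile in the conductor-like model lowers the barrier in 64, raises it in 16 and leaves it about the same in 20: this step belongs to the 64 with the lower barrier; in SMD acetonitrile lowers this step's barrier.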